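`C[C:7]1(C)[O:1][CH:8]=[C:3]1C(=O)C(F)(F)F>>C[C:7](C)=[C:3](C(=O)C(F)(F)F)[CH:8]=[O:1]`

`C[C:7]1(C)[O:1][CH:8]=[C:3]1Cl>>C[C:7](C)=[C:3](Cl)[CH:8]=[O:1]`

As drawn, from left to right, either reaction is a four-electron ring opening of a 2H-oxete.

Common to the trifluoroacetyl member and the chloro member is a four-membered ring of one oxygen atom and three carbon atoms. In this ring O1 is bonded to C7 and C8, C8 is joined to C3 by a double bond, and C3 is joined to C7 by a single bond. C7 bears two methyl groups and C8 bears one hydrogen. In both reactions O1-C7 breaks, and no bond forms between atoms that were unbonded. In the same step O1-C8 rises to a double bond, C3-C7 rises to a double bond, and C8-C3 drops to a single bond. The one group that is changed stands on C3: a trifluoroacetyl group, attached through its carbonyl carbon, in the trifluoroacetyl member, and a chlorine atom in the chloro member. C3 is an end of neither O1-C7 nor O1-C8; it is directly bonded to C7, the carbon at the breaking bond, and it is an end of C3-C7 and C8-C3. Each product is an open chain: C7, with its two methyl groups, is double-bonded to C3, and C3 carries an aldehyde group, made up of C8 and O1, beside the changed group.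

The barriers are told in electronic energy, in the gas phase; either member's barrier starts from the reactant at its lowest located minimum; which barrier is the lower is said only for gaps over 1.0 kcal/mol; no structure is optimised anew for either level: the geometries are those of B3LYP-D3(BJ)/def2-SVP. At B3LYP/def2-SVP, the trifluoroacetyl member has a barrier of 20.0 kcal/mol and the chloro member one of 25.3 kcal/mol: the trifluoroacetyl member has the lower one, by 5.3 kcal/mol. At B3LYP-D3(BJ)/def2-SVP the calculation gives 18.9 kcal/mol for the trifluoroacetyl member and 24.6 kcal/mol for the chloro member: the trifluoroacetyl member has the lower one, by 5.7 kcal/mol. Going from B3LYP/def2-SVP to B3LYP-D3(BJ)/def2-SVP, the barrier of the trifluoroacetyl member moves by -1.1 kcal/mol, that of the chloro member by -0.7 kcal/mol: the gap (the chloro member's barrier less the trifluoroacetyl member's) goes from +5.3 kcal/mol to +5.7 kcal/mol and so moves by 0.4 kcal/mol. Among 368 counted pairs that 264 reactions of the class form, the median size of a barrier's move is 0.5 kcal/mol, that of a gap's move 0.2 kcal/mol; 0.4 kcal/mol or less holds for eight of ten gaps; the order that is called at B3LYP/def2-SVP, in 294 pairs, stands at B3LYP-D3(BJ)/def2-SVP in 290, is turned round in none and is too close to call in 4; the count holds this pair too. With a further pair of the class in view, the gap at B3LYP/def2-SVP stands for the gap at B3LYP-D3(BJ)/def2-SVP, give or take 0.4 kcal/mol in eight cases of ten; the barriers themselves move at least twice as far: 0.5 kcal/mol in the median against 0.2 kcal/mol; what is counted is how the change of level carries through a pair, not the error of either level. For this pair the gap's move is 0.4 kcal/mol: within the 0.4 kcal/mol of eight in ten; and the order stands: the lower barrier is the trifluoroacetyl member's at B3LYP/def2-SVP and at B3LYP-D3(BJ)/def2-SVP.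

How often such an estimate holds was counted on some computed cases of the class; for further cases it may hold less often.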